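`C[C:1](=O)[O:3]/[CH:7]=[C:2](/Oc1ccccc1)[C:8](C)=[O:6]`

O6-C1 forms and O3-C1 breaks: these are the two bonds to be made and broken in `C[C:1](=O)[O:3]/[CH:7]=[C:2](/Oc1ccccc1)[C:8](C)=[O:6]>>C[C:1](=O)[O:6]/[C:8](C)=[C:2](/Oc1ccccc1)[CH:7]=[O:3]`, and both lie at C1, the carbonyl carbon of an acetyl group that passes from O3 to O6.

The reactant is `CC(=O)O/C=C(/Oc1ccccc1)C(C)=O`, with its reacting atoms labelled `C[C:1](=O)[O:3]/[CH:7]=[C:2](/Oc1ccccc1)[C:8](C)=[O:6]`. Its core is a chain of three carbons: C7, C2 and C8. C7 carries one hydrogen and O3, and O3 carries the acetyl group. A double bond joins C7 to C2. C2, the middle carbon of the chain, bears a phenoxy group and is bonded to C8. C8 is a ketone carbon, with a methyl group and a double bond to O6. In the reactant, then, O3 is the ester oxygen of an acetate and O6 is a ketone oxygen, and these two oxygens stand at opposite ends of the chain.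

In the same step, the bonds of the chain change as well. C8-C2 rises to a double bond and C7-O3 rises to a double bond, while O6-C8 drops to a single bond and C2-C7 drops to a single bond.

The product is `CC(=O)O/C(C)=C(\C=O)Oc1ccccc1`, labelled `C[C:1](=O)[O:6]/[C:8](C)=[C:2](/Oc1ccccc1)[CH:7]=[O:3]`. C7 is now the carbon of a formyl group, with O3 as its carbonyl oxygen and its hydrogen still in place. O6 is now the ester oxygen of an acetate standing on C8, and C8 keeps its methyl group. The phenoxy group stays on C2, which now carries the formyl group on one side and the acetate-bearing carbon on the other. The acetyl group keeps its methyl group and its carbonyl oxygen.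

As drawn, this reaction is a 1,5-shift of an acyl group between the two oxygens of an enol ester of a 1,3-dicarbonyl compound; a card of that class is counted over 35 such reactions that we have computed ourselves, each with a path that joins its two ends; all of them start from an enol formate, acetate or other ester formed at the acetyl group of a 1,3-diketone, or an enol acetate formed at the formyl group of a 3-oxoaldehyde, and have 14 to 23 non-hydrogen atoms in all; the card was counted without this reaction, of which the same holds. The level is ωB97M-V/def2-TZVP//B3LYP-D3(BJ)/def2-SVP in the gas phase, the energies are electronic, and a barrier counts from the minimum at the reactant end of the path. On the card the middle eight tenths of the barriers run from 12.4 kcal/mol to 16.6 kcal/mol, around a median of 14.5 kcal/mol: that median is the estimate for this reaction. With each member left out in turn, the median of the others misses its barrier by 1.1 kcal/mol on the mean and comes within two kcal/mol for 77% of them. Computed for this reaction itself, the barrier is 17.2 kcal/mol. This barrier lies over the upper end of the span in which eight of ten of the card's barriers lie. The estimate missed by 2.7 kcal/mol, too low; that is larger than the card's mean error of 1.1 kcal/mol. At the saddle point, for O6-C1 the card's middle eight tenths run from 1.67 Å to 1.78 Å; the median of all, 1.75 Å, is the estimate; the calculated length, 1.75 Å, lies 0.00 Å from it; for O3-C1 the card's middle eight tenths run from 1.68 Å to 1.80 Å; the median of all, 1.76 Å, is the estimate; the calculated length, 1.77 Å, lies 0.01 Å from it. As judged by how far its bonds have changed, the saddle point is central.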